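`[CH2:9]=[NH+:1][CH2-:3].CC(C)(C)O[C:7](C)=[CH2:5]`

Two bonds have to be made here, C9-C5 and C3-C7, in the reaction `[CH2:9]=[NH+:1][CH2-:3].CC(C)(C)O[C:7](C)=[CH2:5]>>CC(C)(C)O[C@@:7]1(C)[CH2:3][NH:1][CH2:9][CH2:5]1`. In the drawing, C9-N1 drops to a single bond, and C5-C7 drops to a single bond. As drawn, from left to right, this step is a 1,3-dipolar cycloaddition of an azomethine ylide to an alkene.

One partner, `[CH2:9]=[NH+:1][CH2-:3]`, is a chain of three heavy atoms: C9, N1 and C3. C9 is a methylene end joined to N1 by a double bond, N1 carries a hydrogen and the formal positive charge, and C3 is a methylene end with the formal negative charge. The other partner, `CC(C)(C)O[C:7](C)=[CH2:5]`, has its double bond between C5 and C7. C5 is a bare methylene end, while C7 carries a methyl group and the oxygen of a tert-butoxy group.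

The product, `CC(C)(C)O[C@:7]1(C)[CH2:5][CH2:9][NH:1][CH2:3]1`, holds a five-membered ring. That ring runs through C7, C3, N1, C9 and C5, and N1 is now a neutral ring nitrogen that keeps its hydrogen. C7 is now a ring carbon with its methyl group and its tert-butoxy group. The path followed here is the endo one, with the methyl group on C7 as the reference group.

Two matters stay open: where the transition state lies, and in what order the two new bonds change. For the energies that come, here the level is B3LYP-D3(BJ)/def2-SVP in the gas phase, energies are told in electronic energy and a barrier is measured from the complex of the two partners, save where something else is named. For the bonds, charges are IAO charges and bond orders are Wiberg bond orders in the IAO basis.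

Where does the transition state lie? The transition state lies at 42% of the stretch of the path in which the bonds change. The pairs to watch there are C9 with C5 and C3 with C7: at 42% of the stretch of the path in which the bonds change, the electronic energy at B3LYP-D3(BJ)/def2-SVP in the gas phase is 6.5 kcal/mol above the complex of the two partners, with C9-C5 at 2.43 Å (bond order 0.28), C3-C7 at 2.44 Å (0.25). For the climb, the calculation gives a barrier of 6.5 kcal/mol at B3LYP-D3(BJ)/def2-SVP in the gas phase, in electronic energy, above the complex of the two partners. Right beside it stands a barrier of 7.7 kcal/mol at ωB97M-V/def2-TZVP//B3LYP-D3(BJ)/def2-SVP in the gas phase, in electronic energy, above the complex of the two partners.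

How far have the bond changes come at the transition state? Judged by how far the bond changes have come at the transition state, 27% on average (under 40% early, over 60% late), the transition state is early; the per cent of the stretch says where it lies on the way, which is another measure.

The path runs in one stage. Do C9-C5 and C3-C7 change together, or one after the other? Along the path C9-C5 and C3-C7 change together. Bond by bond, C9-C5 is half changed at 56% of the stretch of the path in which the bonds change, and C3-C7 is half changed at 58% of that stretch.

Look at C9-C5 and C3-C7 once more: at 76% of the stretch of the path in which the bonds change, the electronic energy at B3LYP-D3(BJ)/def2-SVP in the gas phase is 14.4 kcal/mol below the complex of the two partners, with C9-C5 at 1.97 Å (bond order 0.79), C3-C7 at 2.01 Å (0.72). From the point at 76% of that stretch the energy has 41.6 kcal/mol yet to fall to the minimum at the product end of the path. The whole step has a -56.0 kcal/mol reaction energy at B3LYP-D3(BJ)/def2-SVP in the gas phase, in electronic energy, between the minima at the two ends of the path. On the same geometries the more reliable ωB97M-V/def2-TZVP gives this step a reaction energy of -64.8 kcal/mol.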